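`CO[C:5]1=[C:3]([Si](C)(C)C)[CH2:1][O:2][C:9](=O)[CH2:8]1`

The bonds at issue are C8-C9 and C1-O2 in `CO[C:5]1=[C:3]([Si](C)(C)C)[CH2:1][O:2][C:9](=O)[CH2:8]1>>CO[C:5]([C:3]([Si](C)(C)C)=[CH2:1])=[CH2:8].O=[C:9]=[O:2]`. As drawn, from left to right, this step is a retro-hetero-Diels-Alder loss of carbon dioxide from a 3,6-dihydro-2-pyranone to a diene.

The reactant, `CO[C:5]1=[C:3]([Si](C)(C)C)[CH2:1][O:2][C:9](=O)[CH2:8]1`, is a six-membered cyclic ester with one oxygen atom and one carbon-carbon double bond in its ring. C9 is the carbonyl carbon of the ester group, and O2 is the ring oxygen of that group. C8-C9 breaks and C1-O2 breaks, and these are the two bonds lost. One product is `O=[C:9]=[O:2]`, carbon dioxide, built from C9, O2 and the carbonyl oxygen. The other is `[CH2:8]=[C:5](OC)[C:3](=[CH2:1])[Si](C)(C)C`, an open-chain diene whose four-carbon backbone runs C8, C5, C3, C1. No bond forms between atoms that are unconnected in the reactant. What is new on the product side lies between atoms already joined: C8-C5 rises to a double bond, C3-C1 rises to a double bond, and O2-C9 rises to a double bond. C5-C3, the double bond of the ring, drops to a single bond. C5 carries a methoxy group and C3 a trimethylsilyl group. C1 and C8 are methylene carbons in the reactant and the two methylene ends of the diene.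

Throughout this class one molecule becomes two; the geometries, the harmonic frequencies and the energies all come from one level, B3LYP-D3(BJ)/def2-SVP in the gas phase; each reaction energy is the difference between the separate, relaxed molecules of the two sides: what the product side has, less what the reactant side has. In electronic energy the reaction energy is 2.8 kcal/mol, with zero-point energy -0.8 kcal/mol: this step's correction comes to -3.6 kcal/mol. Every vibration keeps some energy even at absolute zero, its zero-point energy; two molecules made from one have fewer vibrations together than the one had. Over 8,144 computed steps of every class in which one molecule becomes two (up to 24 non-hydrogen atoms), -3.8 kcal/mol is the median correction, and from -5.0 kcal/mol to -2.4 kcal/mol lie four in five; so a step of no known class is estimated by its electronic reaction energy less 3.8 kcal/mol, with 1.4 kcal/mol as the margin. Within the class, over 492 counted steps, the correction has its median at -3.6 kcal/mol; -3.9 kcal/mol to -3.3 kcal/mol holds four of five; this step's own correction lies inside that range. On a further step of the class the estimate of the reaction energy with zero-point energy is its electronic reaction energy less 3.6 kcal/mol, give or take 0.3 kcal/mol, that range's farthest reach from its median; both margins are on the correction between the two kinds of energy, neither on the level's own error. For this step the coarser estimate is -1.0 kcal/mol, the computed value -0.8 kcal/mol: 0.2 kcal/mol away, inside the coarser rule's margin of 1.4 kcal/mol. The class's rule on this step: 2.8 kcal/mol less 3.6 kcal/mol gives -0.8 kcal/mol, which is the computed value to the tenth; on this step the class's rule is the closer of the two.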